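The forecaster thought first of a ring contraction that should be hard. I start where it started, with the structures alone.

The reactant is `C[c:3]1[nH][c:2](=O)[o:7][c:5]1O`. It is a five-membered ring. C2 carries a carbonyl oxygen and is bonded to the ring nitrogen and to O7. C3 carries the methyl group and is bonded to the same nitrogen. C5 carries the hydroxyl group and links C3 to O7. The product is `C[C@:3]1([C:5](O)=[O:7])N[C:2]1=O`. Its ring has three atoms: C3, the nitrogen and C2. So I note what must happen. C2-O7 breaks. C2-C3 forms. C5 leaves the ring and ends as the carbon of a carboxylic acid, with O7 as its carbonyl oxygen. The reacting atoms C2, C3, C5 and O7 form a ring of four atoms at the transition state.

Now the forecast. The forecaster reasoned that a flat, delocalized ring with a stabilized carbonyl group would be given up for a small ring with a poorly aligned amide. It expected the carbon-oxygen bond to be costly to break while the new carbon-carbon bond would be only partly made. It argued that C2 would be forced out of the original ring arrangement, so the barrier should be very high. The forecaster judged that the product would lie high above the reactant, so the transition state should look like the product. It expected the forming and the breaking bond to have the same length at that point. In the forecaster's view that equal pair would still be a late structure, since the delocalization should already be gone.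

I turn to the geometry of the calculation. In the reactant the ring bond is C2-O7 at 1.39 Å at the reactant end of the path. In the product the new bond is C2-C3 at 1.50 Å at the product end of the path. The saddle point shows 2.17 Å for C2-C3 and 2.21 Å for C2-O7 at the transition state.

How far has each bond gone? I need a measure: the bond orders are of Wiberg's kind, in the IAO basis and the charges are IAO charges, at B3LYP-D3(BJ)/def2-SVP. The calculation gives C2-O7 with a bond order of 0.17 at the transition state and C2-C3 with a bond order of 0.14. As progress, C2-O7 has made 84% of its change in bond order, and C2-C3 has made 14% of its change in bond order. On the sequence, along the path C2-O7 changes before C2-C3. On the average, the two forming and breaking bonds have made 49% of their change in bond order on average at the transition state. The calculation also gives a synchronicity of 0.29 at the transition state, and the path runs in one stage.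

What of the atoms that let go of each other? The calculation puts a charge of -0.33 e on O7 at the reactant end of the path and then a charge of -0.56 e on O7 at the transition state. For the carbon that receives the new bond it gives a charge of 0.00 e on C3 at the reactant end of the path and then a charge of -0.15 e on C3 at the transition state. The other two bonds of the four-atom ring appear as C5-O7 with a bond order of 1.44 and C5-C3 with a bond order of 1.31.

Now the energies, and their convention comes with them: the level is M06-2X/def2-TZVP//B3LYP-D3(BJ)/def2-SVP in the gas phase and the energies are given in electronic energy, unless something else is named; a barrier is counted from the minimum at the reactant end of the path. The calculation gives a 51.7 kcal/mol barrier in electronic energy above the minimum at the reactant end of the path at M06-2X/def2-TZVP//B3LYP-D3(BJ)/def2-SVP in the gas phase. For the two ends it gives a reaction energy of 21.1 kcal/mol in electronic energy between the minima at the two ends of the path at M06-2X/def2-TZVP//B3LYP-D3(BJ)/def2-SVP in the gas phase.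

I go through the guesses one at a time. On the height: the blind forecast of 62.0 kcal/mol for the barrier in electronic energy above the minimum at the reactant end of the path at M06-2X/def2-TZVP//B3LYP-D3(BJ)/def2-SVP in the gas phase came out 10.3 kcal/mol too high. On the forming bond: the blind forecast of 1.95 Å for C2-C3 at the transition state came out 0.22 Å too short. On the breaking bond: the forecast of 1.95 Å for C2-O7 came out 0.26 Å too short. On the position along the path: the blind forecast that the transition state would be late does not hold: this is a central transition state.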